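I begin with the bonds, and I want the whole step in view: `[CuH:1]<-1<-2(<-[P](C)(C)CCC[P]1(C)C)<-[CH:4](=[CH2:3]2)CO[C@@]1(OC(Nc2c1c(F)c(cc2)F)=O)C(F)(F)F>>[Cu:1]<-1(<-[P](C)(C)CCC[P]1(C)C)[CH2:3][CH2:4]CO[C@]1(c2c(c(ccc2NC(O1)=O)F)F)C(F)(F)F`. As drawn, C4-H1 forms, and Cu1-H1 and Cu1-C4 break. The step is an insertion of an alkene into a copper-hydrogen bond that leaves copper on the end carbon. Next I read what sits on the metal. At the start Cu1 carries bis(dimethylphosphino)propane. That chelate closes a ring through Cu1. Beside it I find H1 on Cu1, and the alkene C3-C4 held side-on. C3 is the terminal methylene. C4 carries the side chain, an ether link to a cyclic carbamate that bears a trifluoromethyl group and is fused to a difluorobenzene ring. The drawing changes nothing in that ring system. I keep my eyes on H1 and C4. A neural network potential named OrbMol v2 gave the energies and structures; the potential was trained to reproduce ωB97M-V/def2-TZVPD, and a small network, taught at that level on copper hydride insertions that leave copper on the inner carbon and on like steps at other metals, but on none that leave copper on the end carbon, corrected both geometries and energies. Now I put my open questions. Can copper land on the other alkene carbon? The direction of addition was set by the drawing and not found by the calculation, and the direction with Cu1 on C4 is not told here. Can the hydride go to another site of the molecule? Whether the hydride would take another group of the molecule first was not examined. What spin state do I assign? The complex was taken as a singlet throughout. Does copper let go of H1 early? In the first minimum Cu1-H1 is 1.58 Å, at the transition state 1.61 Å. Does copper keep its grip on C4? In the first minimum Cu1-C4 is 2.13 Å, at the saddle point 2.11 Å. Does the alkene stretch on the way up? C4-C3 runs from 1.37 Å in the first minimum to 1.42 Å at the transition state. How far has H1 travelled toward C4 at the top? C4-H1 is 1.65 Å at the saddle point. What about the last point on the path? Bond lengths at the end are left out, as too few were checked. How steep is the climb, and where does the step land? The measure is gas-phase electronic energy, from the starting form. I read a barrier of 10.1 kcal/mol. The path was traced from one initial conformer. I also note a return barrier of 27.0 kcal/mol. The step ends 16.9 kcal/mol below its start. One caution stays with me as I close. Zero-point energy is not part of the electronic energies, while a hydrogen moves in this step.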